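Take the bonds you have to make and break, and read them off the labelled drawing: `C[C:8]#[N+:1][N-:5][C:3](c1ccc(Br)cc1)=[O:6]>>C[c:8]1[n:1][n:5][c:3](-c2ccc(Br)cc2)[o:6]1`. The step drawn here, read from left to right, is a ring closure of an N-acyl nitrile imine to a 1,3,4-oxadiazole.

Which bond is new? C8-O6 forms, and that is the one new bond of the step. Which bond breaks? As drawn, none does: every pair of atoms joined on the left is still joined on the right. Three bonds change their order. Write the ring on the right with alternating single and double bonds, and you can follow each of them. C8-N1, a triple bond on the left, drops to a double bond. C3-O6, the carbonyl double bond, drops to a single bond. N5-C3, a single bond on the left, rises to a double bond.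

Now walk along the reactant, atom by atom. What does C8 carry? A methyl group, and its other partner is N1. N1 bears the formal plus charge and is bonded to C8 and N5. N5 bears the formal minus charge and is bonded to N1 and C3. C3 is the carbonyl carbon: it holds O6 and N5, and its third substituent is a phenyl ring with a bromine para to C3. O6 is bonded to C3 alone.

So you have an open chain of five atoms, C8, N1, N5, C3 and O6, with a methyl group on C8 and the bromophenyl group on C3. Its two ends are C8 and O6, so C8-O6 closes a ring.

What do you find on the right? The product is a five-membered ring of two carbons, two nitrogens and one oxygen, and it carries no formal charges. C8 keeps its methyl group and C3 keeps its bromophenyl group. N1 and N5 are bonded to each other, and each has one further ring partner: C8 for N1, C3 for N5. O6 now stands between C3 and C8.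

A bond's progress is the share made of its change in Wiberg bond order from end to end of the path; the energies, electronic, in the gas phase, at B3LYP-D3(BJ)/def2-SVP, count from the minimum at the reactant end of the path. This step's barrier is 7.1 kcal/mol and its reaction energy -31.4 kcal/mol. The saddle point in numbers: C8-O6 2.31 Å (bond order 0.21). The forming bond has come 16% of its way at the saddle point; the 97 steps of its class computed alike show a median of 16%, eight of ten between 15% and 17%: this step lies at that median. These steps split at their median reaction energy, -31.8 kcal/mol: the more downhill half has its saddle points at a median of 16%, the other half at 16%: within a point of each other: in this class the two halves do not part; this step is of the less downhill half. Beside two other classes computed alike, from the most downhill on, each with its median reaction energy and the median of how far the bonds have come at its saddle points: a gas-phase four-centre addition of a single alcohol molecule across the two carbons of a ketene, 30 steps: -38.7 kcal/mol, 46%; this step's class, 97 steps: -31.8 kcal/mol, 16%; a loss of dinitrogen from a 2,5-disubstituted tetrazole to a nitrile imine, 256 steps: +19.1 kcal/mol, 68%. Within one point of the median of this step's class: there lie eight of ten or more of its steps, and so much a next step of the class has to allow for. This step's reaction energy is better taken from ωB97M-V/def2-TZVP, which on the same geometries gives -39.5 kcal/mol. At ωB97M-V/def2-TZVP the median reaction energy for this step's class would be about -41 kcal/mol in place of -31.8 kcal/mol.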